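The ring of reacting atoms at the saddle point of `C=C[N:4]=[N+:1]=[N-:3].CCO[C:8](C)=[CH2:6]>>C=C[N:4]1[N:1]=[N:3][C@@:8](C)(OCC)[CH2:6]1` has five members: N4, N1, N3, C8 and C6. The step drawn here, read from left to right, is a 1,3-dipolar cycloaddition of an azide to an alkene.

The labels can be read along the structures. In `C=C[N:4]=[N+:1]=[N-:3]` the chain N4, N1, N3 carries a vinyl group on N4, a formal positive charge on N1 and a formal negative charge on N3. In `[CH2:6]=[C:8](C)OCC` the carbon C8 bears a methyl group and an ethoxy group, and C6 is the methylene end of the double bond. Two bonds form: N4-C6 joins the vinyl-bearing nitrogen to the methylene end, and N3-C8 joins the terminal nitrogen to the substituted carbon. In the drawn product `C=C[N:4]1[CH2:6][C@:8](C)(OCC)[N:3]=[N:1]1` these two bonds close a ring and the formal charges are gone. N4-N1 drops to a single bond, and C6-C8 drops to a single bond. The vinyl group stays on N4, and C8 now carries four different groups: N3, C6, the methyl group and the ethoxy group.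

The saddle point and the minima on both sides were optimised at B3LYP-D3(BJ)/def2-SVP in the gas phase, and every other level here is a single point on those geometries. How high is the barrier at the level of the geometries? What do four single points give for this saddle point, and what for the whole step? How far does each of their barriers stand from the first one?

Unless something else is named, barriers are counted from the separated molecules and given in electronic energy, in the gas phase, at B3LYP-D3(BJ)/def2-SVP. The calculation finds a barrier of 19.0 kcal/mol above the separated molecules, in electronic energy at B3LYP-D3(BJ)/def2-SVP in the gas phase. The first single point returns a barrier of 24.3 kcal/mol above the separated molecules, in electronic energy at B3LYP/6-31G(d)//B3LYP-D3(BJ)/def2-SVP in the gas phase. The second yields a barrier of 17.2 kcal/mol above the separated molecules, in electronic energy at B3LYP-D3(BJ)/6-31G(d)//B3LYP-D3(BJ)/def2-SVP in the gas phase. The third arrives at a barrier of 24.6 kcal/mol above the separated molecules, in electronic energy at M06-2X/6-311+G(d,p)//B3LYP-D3(BJ)/def2-SVP in the gas phase. The fourth comes to a barrier of 27.9 kcal/mol above the separated molecules, in electronic energy at ωB97X-D/def2-TZVP//B3LYP-D3(BJ)/def2-SVP in the gas phase.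

Now the energy of the whole step, product against reactants. The level of the geometries assigns the step a -27.5 kcal/mol reaction energy between the separate, relaxed molecules of the two sides, in electronic energy at B3LYP-D3(BJ)/def2-SVP in the gas phase. The first single point returns a -23.0 kcal/mol reaction energy between the separate, relaxed molecules of the two sides, in electronic energy at B3LYP/6-31G(d)//B3LYP-D3(BJ)/def2-SVP in the gas phase. The second yields a -29.1 kcal/mol reaction energy between the separate, relaxed molecules of the two sides, in electronic energy at B3LYP-D3(BJ)/6-31G(d)//B3LYP-D3(BJ)/def2-SVP in the gas phase. The third arrives at a -31.0 kcal/mol reaction energy between the separate, relaxed molecules of the two sides, in electronic energy at M06-2X/6-311+G(d,p)//B3LYP-D3(BJ)/def2-SVP in the gas phase. The fourth comes to a -27.6 kcal/mol reaction energy between the separate, relaxed molecules of the two sides, in electronic energy at ωB97X-D/def2-TZVP//B3LYP-D3(BJ)/def2-SVP in the gas phase.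

Each single-point barrier can now be set beside the barrier at the level of the geometries, in the order used so far. For the first single point, set against B3LYP-D3(BJ)/def2-SVP, B3LYP/6-31G(d)//B3LYP-D3(BJ)/def2-SVP raises the barrier, counted from the separated molecules, by 5.3 kcal/mol; both barriers are in electronic energy in the gas phase. For the second, set against B3LYP-D3(BJ)/def2-SVP, B3LYP-D3(BJ)/6-31G(d)//B3LYP-D3(BJ)/def2-SVP lowers the barrier, counted from the separated molecules, by 1.8 kcal/mol; both barriers are in electronic energy in the gas phase. For the third, set against B3LYP-D3(BJ)/def2-SVP, M06-2X/6-311+G(d,p)//B3LYP-D3(BJ)/def2-SVP raises the barrier, counted from the separated molecules, by 5.6 kcal/mol; both barriers are in electronic energy in the gas phase. For the fourth, set against B3LYP-D3(BJ)/def2-SVP, ωB97X-D/def2-TZVP//B3LYP-D3(BJ)/def2-SVP raises the barrier, counted from the separated molecules, by 8.9 kcal/mol; both barriers are in electronic energy in the gas phase.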